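As drawn in `O=[S@@:9]1[CH2:5][C:2](Oc2ccccc2)=[CH:3][CH2:1][O:4]1>>O=[S:9]=[O:4].c1ccc(O[C:2](=[CH2:5])[CH:3]=[CH2:1])cc1`, a phenoxy group sits on C2, one of the two carbons of the ring double bond, and its ether oxygen and phenyl ring stand outside the bonds that change. The step drawn here, read from left to right, is a retro-hetero-Diels-Alder loss of sulfur dioxide from a sultine to a diene. The ring of the reactant has six members: S9, C5, C2, C3, C1 and O4. C2 is bonded to the methylene carbon C5, and C5 is attached to the sulfur atom S9. C3, the other carbon of the ring double bond, bears one hydrogen and is bonded to a second methylene carbon, C1, which carries the ring oxygen O4. S9 closes the ring through O4 and also bears a doubly bonded oxygen that carries no label; S9 is drawn as a stereocentre. Each of the two methylene carbons thus stands next to a carbon of the ring double bond, one on the sulfur side of the ring and one on the oxygen side. Two bonds break: C5-S9 and C1-O4. C5-C2 rises to a double bond, and so does C3-C1, while C2-C3 drops to a single bond. O4-S9 rises to a double bond. At the saddle point the reacting atoms form a ring of six atoms, and the shape is exo. The sulfur atom leaves as `O=S=O`, now bearing two doubly bonded oxygens. The carbons remain as `[CH2:1]=[CH:3][C:2](=[CH2:5])Oc1ccccc1`, a chain of four with new double bonds at both ends, C5 and C1 each now a terminal methylene and the phenoxy group still on C2. Barriers from the reactant at its lowest located minimum, in electronic energy, in the gas phase, on geometries optimised at B3LYP-D3(BJ)/def2-SVP. -1.0 kcal/mol: by so much this step's barrier moves from M06-2X/def2-TZVP, 25.2 kcal/mol, to ωB97M-V/def2-TZVP, 24.2 kcal/mol. Over 96 steps of the class, computed alike, that change has a median of -0.4 kcal/mol; its middle eight tenths run from -0.9 kcal/mol to +0.4 kcal/mol: this step lies under the lower end of that span. Between M06-2X/def2-TZVP and ωB97M-V/def2-TZVP the class's median move is small, -0.4 kcal/mol: on a next step of this class computed alike it is the allowance that counts: 0.8 kcal/mol around the barrier at M06-2X/def2-TZVP with the median added, as in eight of ten or more of these steps. For this step the sum is 24.8 kcal/mol and the barrier at ωB97M-V/def2-TZVP 24.2 kcal/mol: 0.6 kcal/mol apart, within the allowance; the allowance is the longer of the span's two sides, so a step beyond the span's nearer end can still lie within the allowance; taken as it is, the barrier at M06-2X/def2-TZVP misses that at ωB97M-V/def2-TZVP by 1.0 kcal/mol; this step is one of the 96 steps counted.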